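The forecaster reasoned that three events would have to run at once in `[O:3]=[CH:11][NH:10][CH2:8][CH2:7][OH:5]`. From the drawing, the hydroxyl hydrogen H5 leaves O5 and ends up on the formyl oxygen O3. The hydrogen H7 moves from C7 to the neighbouring carbon C8. The link between C8 and the nitrogen N10 is cut, and the molecule falls into `[CH3:8][CH:7]=[O:5]` and `[H]/[N:10]=[CH:11]/[OH:3]`. The forecaster pictured a coherent flow of electrons around the molecule. It reasoned that the departure of H5 would push H7 across as a hydride, and that the electrons of the cut bond would settle on nitrogen. The forecaster thought that a shift of hydrogen between neighbouring carbons would have no cheap route by itself. It reasoned that coupling this shift to the cleavage of a strong single bond and to a proton transfer would cost much bonding before the new bonds could pay it back. The forecaster judged that the amide nitrogen would give some help, and that turning the hydroxyl group into a carbonyl group would be a favourable change. The barrier was still expected to lie well above those of ordinary pericyclic reactions. For the geometry, the forecaster expected H7 to sit roughly midway between its two carbons. It expected H5 to be partway to O3, with its old bond stretched. The forecaster reasoned that making and breaking would balance over the several events, so that the transition state should be central.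

Now to the optimised saddle point, where the reacting atoms form a ring of eight atoms. The migrating hydrogen comes up first, and the structure shows C8-H7 measuring 1.49 Å at the transition state and C7-H7 measuring 1.33 Å. On the new bond to C8, the forecast of 1.45 Å for C8-H7 is 0.04 Å shorter than the calculated value and counts as a hit. The hydroxyl hydrogen is the next thing to look at. The calculation finds O5-H5 measuring 1.33 Å and O3-H5 measuring 1.11 Å. The forecast of 1.20 Å for O5-H5 is 0.13 Å shorter than the calculated value and counts as a hit. The bond that holds the two fragments is found with C8-N10 measuring 1.47 Å at the reactant end of the path, and the saddle point has C8-N10 measuring 2.13 Å at the transition state.

Lengths are one way to see how far each event has come; bond orders are another. A word on what they mean here: the bond orders are of Wiberg's kind, in the IAO basis and the charges are IAO charges, at B3LYP-D3(BJ)/def2-SVP. For the proton transfer and the cleavage, O3-H5, O5-H5 and C8-N10 are about equally far along at the transition state. For the hydrogen shift, C7-H7 has made 50% of its change in bond order at the transition state, and C8-H7 has made 36% of its change in bond order. Over all five bonds, on average the several forming and breaking bonds stand at 58% of their change in bond order. Regarding where the saddle point lies, the blind forecast that the transition state would be central holds: the transition state is central.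

What remains is the price of getting there. The convention for the energies is this: the level is ωB97M-V/def2-TZVP//B3LYP-D3(BJ)/def2-SVP in the gas phase and the energies are given in electronic energy, unless something else is named; a barrier is counted from the minimum at the reactant end of the path. The functional used for the geometry yields a barrier of 66.4 kcal/mol in electronic energy above the minimum at the reactant end of the path at B3LYP-D3(BJ)/def2-SVP in the gas phase. A second functional on the same geometry returns a barrier of 68.6 kcal/mol in electronic energy above the minimum at the reactant end of the path at M06-2X/def2-TZVP//B3LYP-D3(BJ)/def2-SVP in the gas phase. The overall change from end to end is an 11.2 kcal/mol reaction energy in electronic energy between the minima at the two ends of the path at ωB97M-V/def2-TZVP//B3LYP-D3(BJ)/def2-SVP in the gas phase. The climb itself comes out as a barrier of 68.3 kcal/mol in electronic energy above the minimum at the reactant end of the path at ωB97M-V/def2-TZVP//B3LYP-D3(BJ)/def2-SVP in the gas phase. For that height, the blind forecast of 68.0 kcal/mol for the barrier in electronic energy above the minimum at the reactant end of the path at ωB97M-V/def2-TZVP//B3LYP-D3(BJ)/def2-SVP in the gas phase lies 0.3 kcal/mol under the calculated value and counts as a hit.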